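`C[C@H]([S@@+]([O-])c1ccc(Cl)cc1)[C:5](c1ccccc1)=[O:1].[FeH2:6]<-1<-2(<-[C-]#[O+])<-[NH:4](CC[P:9]2(C)C)CC[P:3]1(C)C`

A: Both sides of this step keep the same sulfinyl group with its para-chlorophenyl ring, the methyl-bearing carbon that holds it, the phenyl ring on C5, and the whole coordination frame around Fe6, with H6a in place: `C[C@H]([S@@+]([O-])c1ccc(Cl)cc1)[C:5](c1ccccc1)=[O:1].[FeH2:6]<-1<-2(<-[C-]#[O+])<-[NH:4](CC[P:9]2(C)C)CC[P:3]1(C)C>>C[C@H]([S@@+]([O-])c1ccc(Cl)cc1)[C@@H:5](c1ccccc1)[O-:1].[FeH+:6]<-1<-2(<-[P:9](C)(C)CC[NH:4]2CC[P:3]1(C)C)<-[C-]#[O+]`.

B: The step is the shift of a hydride from a pincer complex of iron to a carbonyl group, as far as the ion pair.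

A: One word on method before we read the drawing. Both geometries and energies were taken from the neural network potential OrbMol v2.

B: What sits on the metal?

A: The ligands of Fe6 at the start include carbon monoxide and an amine pincer with two dimethylphosphino arms. The chain from N4 runs through methylene groups to P3 on one side and to P9 on the other, and each arm closes a chelate ring on Fe6. Two hydrogens, H6b and H6a, also sit on Fe6.

B: And the organic partner?

A: C5 carries the phenyl ring, doubly bonded O1 and the carbon with the sulfinyl group. The sulfur has a positive charge and its oxygen a negative one on both sides.

B: Which atoms move?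

A: As the drawing has it, C5-H6b forms while Fe6-H6b breaks. In the product drawing O1 is singly bonded to C5 and has a negative charge, Fe6 has a positive charge, and C5 is a stereocentre.

B: Are the two drawn molecules apart at the start?

A: The two drawn molecules lie together as a single complex at the start.

B: Which spin state applies?

A: The complex was taken as a singlet throughout.

B: What are the distances in the first minimum?

A: No bond lengths are given for the start and the end, as too few were checked. The saddle is where the geometry speaks. At the transition state C5-H6b is 1.66 Å. Fe6-H6b is 1.68 Å in the transition structure. O1···H4 is 2.01 Å at the saddle point. O1-C5 is 1.25 Å at the saddle point, and at the saddle point N4-H4 stands at 1.02 Å. Fe6-H6a measures 1.54 Å at the transition state. Fe6-P9 comes to 2.22 Å in the transition structure, and at the transition state Fe6-P3 stands at 2.17 Å.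

B: Does H6b part from the metal entirely in the second minimum?

A: At the end H6b still bridges to Fe6, though the drawing shows no bond.

B: Does H4 travel too?

A: H4 stays on N4, and at the end it holds O1 in an ion pair, and its own move was not followed.

B: Now the energies.

A: OrbMol v2 imitates ωB97M-V/def2-TZVPD; a small network taught at this level on similar steps corrected the electronic energies. We can read them in order now. Energies are gas-phase electronic energy, counted from the starting form. The path crosses a saddle point 7.7 kcal/mol above the start. The start is one located arrangement of the partners, in one conformer, which need not be the lowest. The step ends 2.3 kcal/mol above its start. The ion pair faces 5.4 kcal/mol for the reverse step. The electronic energies contain no zero-point energy, while a hydrogen moves in this step.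

B: And the wider cycle?

A: This is one step of the cycle, from a complex taken as formed.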